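`COC(=O)[C:1]#[N+:4][N-:7]C.Fc1ccc([C:6]#[CH:2])cc1`

Two bonds have to be made, C1-C6 and N7-C2, and none is drawn as breaking in `COC(=O)[C:1]#[N+:4][N-:7]C.Fc1ccc([C:6]#[CH:2])cc1>>COC(=O)[c:1]1[n:4][n:7](C)[cH:2][c:6]1-c1ccc(F)cc1`. Trust only what the drawing forces. On the left, C1 carries the ester group and is triply bonded to N4, and N4 is joined to N7, which carries a methyl group. N4 bears a formal positive charge and N7 a formal negative one. In the other partner, C6 carries the fluorophenyl ring and is triply bonded to C2, which carries a hydrogen.

The molecule on the right holds a five-membered ring. That ring runs C1, N4, N7, C2, C6 and back to C1. Both C1-N4 and C6-C2 are ring bonds there, and no formal charge is drawn on N4 or N7. C1 keeps the ester group and C6 keeps the fluorophenyl ring, so these two groups stand on neighbouring ring atoms. N7 keeps its methyl group and is now bonded to C2.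

The step drawn here, read from left to right, is a 1,3-dipolar cycloaddition of a nitrile imine to an alkyne.

A name settles nothing, so back to the atoms. The drawing fixes the connections and stops there: energies and bond orders have to come from the calculation, and they need stated terms. Unless something else is named, barriers are counted from the complex of the two partners and given in electronic energy, in the gas phase, at B3LYP-D3(BJ)/def2-SVP. By bond order is meant the Wiberg bond order in the IAO basis, by charge the IAO charge.

The path has a single stage. How high is the barrier to making C1-C6 and N7-C2? In the calculation the climb comes out as a barrier of 11.1 kcal/mol at B3LYP-D3(BJ)/def2-SVP in the gas phase, in electronic energy, above the complex of the two partners, and the same saddle point carries a barrier of 13.0 kcal/mol at ωB97M-V/def2-TZVP//B3LYP-D3(BJ)/def2-SVP in the gas phase, in electronic energy, above the complex of the two partners.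

Where does the transition state lie? 23% of the stretch of the path in which the bonds change lies before the transition state. And how far have the two new bonds come by bond order at that saddle point? The two forming bonds have made 17% of their change in bond order at the transition state, on average: by that measure (under 40% early, over 60% late) it is early; where it lies on the way, in per cent of the stretch, is another measure.

A sceptic wants the atoms themselves, so test C1 against C6 and N7 against C2. 23% into the stretch of the path in which the bonds change, the electronic energy at B3LYP-D3(BJ)/def2-SVP in the gas phase stands at 11.1 kcal/mol above the complex of the two partners; C1-C6 is 2.34 Å long (bond order 0.21), N7-C2 is 2.34 Å long (0.22).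

The same two pairs of atoms remain the ones to watch: C1 with C6, N7 with C2. What do C1-C6 and N7-C2 look like towards the close of the stretch in which they change? 97% into that stretch the energy stands at -76.3 kcal/mol; C1-C6 is 1.49 Å long (bond order 1.19), N7-C2 is 1.48 Å long (1.16).

From the point at 97% of that stretch the energy has 26.9 kcal/mol yet to fall to the minimum at the product end of the path. The step as drawn carries a reaction energy of -103.2 kcal/mol at B3LYP-D3(BJ)/def2-SVP in the gas phase, in electronic energy, between the minima at the two ends of the path.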